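`CC(=O)OC[N+:5](=[CH2:1])[CH-:3]/[CH:8]=[CH:6]/C`

A: C1 is a methylene end drawn double to N5. N5 also carries the acetoxymethyl group and C3, which bears a formal minus charge. C6, joined to C3 through C8, carries a methyl group: `CC(=O)OC[N+:5](=[CH2:1])[CH-:3]/[CH:8]=[CH:6]/C>>CC(=O)OC[N:5]1[CH2:1][C@@H:6](C)[CH:8]=[CH:3]1`.

B: Which bonds change between those two structures?

A: C1-C6 forms. C3-C8 rises to a double bond. N5-C1 drops to a single bond, and C8-C6 drops to a single bond. The product holds a five-membered ring with one nitrogen in it.

B: Name the step for me.

A: As drawn, from left to right, this step is a 1,5-electrocyclisation of a C-vinyl azomethine ylide.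

B: Then three questions stay open. How high is the barrier? Does that number stay put when the kind of energy changes? From which point is it counted?

A: What follows is electronic energy at ωB97M-V/def2-TZVP on geometries from B3LYP-D3(BJ)/def2-SVP in the gas phase, with each barrier counted from the reactant at its lowest located minimum, wherever nothing else is named. On that footing, the step has a 7.3 kcal/mol barrier above the reactant at its lowest located minimum, in electronic energy at ωB97M-V/def2-TZVP//B3LYP-D3(BJ)/def2-SVP in the gas phase.

B: Now add the zero-point term.

A: The saddle point then stands at a 7.5 kcal/mol barrier above the reactant at its lowest located minimum, in electronic energy with zero-point energy at ωB97M-V/def2-TZVP//B3LYP-D3(BJ)/def2-SVP in the gas phase.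

B: And the next kind along?

A: The calculation places it at a 6.8 kcal/mol barrier above the reactant at its lowest located minimum, in enthalpy at ωB97M-V/def2-TZVP//B3LYP-D3(BJ)/def2-SVP in the gas phase.

B: What about free energy?

A: Here the step carries an 8.4 kcal/mol barrier above the reactant at its lowest located minimum, in free energy (harmonic, 1 atm) at ωB97M-V/def2-TZVP//B3LYP-D3(BJ)/def2-SVP in the gas phase.

B: How are the soft vibrations handled?

A: The treatment after Grimme gives each vibration an entropy between that of a harmonic oscillator and that of a free rotor, closer to the rotor the softer the vibration, while zero-point energy and enthalpy stay harmonic. With it, the step has an 8.2 kcal/mol barrier above the reactant at its lowest located minimum, in free energy (low modes after Grimme, 1 atm) at ωB97M-V/def2-TZVP//B3LYP-D3(BJ)/def2-SVP in the gas phase.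

B: Now change the standard state.

A: The purely harmonic treatment gives an 8.4 kcal/mol barrier above the reactant at its lowest located minimum, in free energy (harmonic, 1 M) at ωB97M-V/def2-TZVP//B3LYP-D3(BJ)/def2-SVP in the gas phase. The Grimme treatment gives an 8.2 kcal/mol barrier above the reactant at its lowest located minimum, in free energy (low modes after Grimme, 1 M) at ωB97M-V/def2-TZVP//B3LYP-D3(BJ)/def2-SVP in the gas phase.

B: That leaves the starting point. Are there two partners to separate?

A: One molecule reacts here, with one partner and one reactant.

B: Does the path offer another place to count from?

A: The saddle point stands at an 8.0 kcal/mol barrier above the minimum at the reactant end of the path, in electronic energy at ωB97M-V/def2-TZVP//B3LYP-D3(BJ)/def2-SVP in the gas phase.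

B: Where does the step lead?

A: The closure shows a reaction energy of -41.8 kcal/mol between the minima at the two ends of the path, in electronic energy at B3LYP-D3(BJ)/def2-SVP in the gas phase. It shows a reaction energy of -49.7 kcal/mol between the minima at the two ends of the path, in electronic energy at ωB97M-V/def2-TZVP//B3LYP-D3(BJ)/def2-SVP in the gas phase.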